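On the left of the reaction `C/[CH:9]=[N+:1](/C)[O-:6].CO/[CH:3]=[CH:2]/C>>CO[C@@H:3]1[O:6][N:1](C)[C@H:9](C)[C@H:2]1C`, C9 carries a methyl group and a hydrogen and is double-bonded to N1. N1 bears a methyl group and a formal positive charge, and O6, with a formal negative charge, sits next to it. In the other molecule, C3 carries a methoxy group, C2 carries a methyl group, and a double bond joins these two carbons. On the right, C9-C2 and O6-C3 are new bonds, and O6, N1, C9, C2 and C3 make up a five-membered ring as drawn. C9-N1 drops to a single bond, and C2-C3 drops to a single bond in the same step. The step drawn here, read from left to right, is a 1,3-dipolar cycloaddition of a nitrone to an alkene.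

The saddle point and the minima on both sides were optimised at B3LYP-D3(BJ)/def2-SVP. Every other level named here is a single point on those geometries. At the saddle point the reacting atoms form a ring of five atoms, and its shape is endo, with methyl as the reference group. How high does this saddle point stand at the level of its own geometry? What barrier does each of the other levels assign to it? And what energy separates the two sides of the step?

Energies are given in electronic energy at B3LYP-D3(BJ)/def2-SVP in the gas phase and a barrier is counted from the separated molecules, unless something else is named. For the optimised saddle point, the calculation gives a barrier of 9.2 kcal/mol above the separated molecules, in electronic energy at B3LYP-D3(BJ)/def2-SVP in the gas phase. A level with the same basis set yields a barrier of 8.5 kcal/mol above the separated molecules, in electronic energy at PBE0-D3(BJ)/def2-SVP//B3LYP-D3(BJ)/def2-SVP in the gas phase. Two further levels share one functional and differ in basis set. The first of this pair returns a barrier of 13.7 kcal/mol above the separated molecules, in electronic energy at M06-2X/6-311+G(d,p)//B3LYP-D3(BJ)/def2-SVP in the gas phase. The second of the pair returns a barrier of 16.3 kcal/mol above the separated molecules, in electronic energy at M06-2X/def2-TZVP//B3LYP-D3(BJ)/def2-SVP in the gas phase. The last level has the basis set of the second and assigns a barrier of 17.2 kcal/mol above the separated molecules, in electronic energy at ωB97X-D/def2-TZVP//B3LYP-D3(BJ)/def2-SVP in the gas phase.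

Now the two sides of the step, taken in the same sequence of levels. The geometry's own level gives a reaction energy of -33.1 kcal/mol between the separate, relaxed molecules of the two sides, in electronic energy at B3LYP-D3(BJ)/def2-SVP in the gas phase. The level with the same basis set yields a reaction energy of -39.7 kcal/mol between the separate, relaxed molecules of the two sides, in electronic energy at PBE0-D3(BJ)/def2-SVP//B3LYP-D3(BJ)/def2-SVP in the gas phase. For the first level of the pair, the figure is a reaction energy of -37.5 kcal/mol between the separate, relaxed molecules of the two sides, in electronic energy at M06-2X/6-311+G(d,p)//B3LYP-D3(BJ)/def2-SVP in the gas phase. For the second, the figure is a reaction energy of -34.9 kcal/mol between the separate, relaxed molecules of the two sides, in electronic energy at M06-2X/def2-TZVP//B3LYP-D3(BJ)/def2-SVP in the gas phase. The last level closes the series with a reaction energy of -33.2 kcal/mol between the separate, relaxed molecules of the two sides, in electronic energy at ωB97X-D/def2-TZVP//B3LYP-D3(BJ)/def2-SVP in the gas phase.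

How far does each barrier lie from the one at the geometry's own level? Beginning with the level that keeps the basis set, in electronic energy in the gas phase, the change from B3LYP-D3(BJ)/def2-SVP to PBE0-D3(BJ)/def2-SVP//B3LYP-D3(BJ)/def2-SVP moves the barrier, counted from the separated molecules, by 0.7 kcal/mol: the two values count as about the same. For the first level of the pair, in electronic energy in the gas phase, the change from B3LYP-D3(BJ)/def2-SVP to M06-2X/6-311+G(d,p)//B3LYP-D3(BJ)/def2-SVP raises the barrier, counted from the separated molecules, by 4.5 kcal/mol. For the second level of the pair, in electronic energy in the gas phase, the change from B3LYP-D3(BJ)/def2-SVP to M06-2X/def2-TZVP//B3LYP-D3(BJ)/def2-SVP raises the barrier, counted from the separated molecules, by 7.1 kcal/mol. At the end of the series, in electronic energy in the gas phase, the change from B3LYP-D3(BJ)/def2-SVP to ωB97X-D/def2-TZVP//B3LYP-D3(BJ)/def2-SVP raises the barrier, counted from the separated molecules, by 8.0 kcal/mol.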